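As drawn in `O=CC[OH:4].O=[C:7](O)[CH3:9]>>O=CC[O:4][C:7](=O)O.[CH4:9]`, the reacting oxygen O4 is the hydroxyl oxygen of hydroxyacetaldehyde, where it carries H4 and stands on a methylene carbon joined to the aldehyde carbon, and the reacting carbon C7 is the carboxyl carbon of acetic acid, where it carries a carbonyl oxygen, a hydroxyl group and the methyl carbon C9. In this step a carbon-hydrogen bond forms, a carbon-oxygen bond forms, a carbon-carbon bond breaks and a hydrogen-oxygen bond breaks; the steps of its class, steps that start from two molecules, taken from a public data set and computed anew, all share this pattern of bonds between the same elements. The class takes in which changing bonds share an atom and leaves out all else in a structure; in size the members go up to 10 non-hydrogen atoms. Hydroxyacetaldehyde brings O4 and H4 to the step, and acetic acid brings C7 and C9. Of the bonds among these four atoms, O4-H4 breaks and C9-C7 breaks, and H4-C9 forms and O4-C7 forms. Each of the four atoms has two of these changing bonds, and at the saddle point they form a ring of four atoms. H4 is the one hydrogen among them; C9 bears three further hydrogens and no other group. The products are a monoester of carbonic acid and methane: O4 now links the methylene carbon to C7, which bears the carbonyl oxygen and the hydroxyl group, and C9 has the former H4 as its fourth hydrogen. B3LYP-D3(BJ)/def2-SVP, gas phase, for energies, geometries and harmonic frequencies alike; in this class two molecules meet at the saddle point, and both barriers count from the separated molecules. At absolute zero the vibrations still hold energy, the zero-point energy; its change up to the saddle point corrects the electronic barrier. -3.3 kcal/mol: that is the correction of this step, whose barrier is 70.7 kcal/mol in electronic energy and 67.4 kcal/mol with zero-point energy. 66 of this class's steps give a median correction of -3.2 kcal/mol; their middle four fifths span -4.1 kcal/mol to -1.3 kcal/mol; the step told here lies inside that range. Taking 3.2 kcal/mol off the electronic barrier of each of these steps gave the one with zero-point energy to within 1.9 kcal/mol in at least four cases in five: the margin to keep. Applied here the rule yields 67.5 kcal/mol, the calculation 67.4 kcal/mol; that leaves 0.1 kcal/mol, which is inside the margin. With the geometries unchanged, a better level, ωB97M-V/def2-TZVP, gives this step an electronic barrier of 78.5 kcal/mol.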